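`COC(OC)[CH2:5][C:2]Cl`

Read as drawn, every member of this series has the same pair of reacting atoms at its centre: C2 carries a chlorine and is joined to C5, and C5 carries H5 and the group that varies. The dimethoxymethyl member shows the arrangement: `COC(OC)[CH2:5][C:2]Cl>>COC(OC)/[CH:5]=[CH:2]\Cl`. H5 passes from C5 to C2: the bond H5-C2 forms, H5-C5 breaks, and C5-C2 rises to a double bond.

The twelve members differ in what is attached to C5, one bond away from the carbon that receives H5. The atom bonded directly to C5 divides them into three groups. In three members that atom is an oxygen: trifluoromethoxy, trimethylsiloxy and isopropoxy, the isopropoxy member being drawn as `CC(C)OC[C]Cl`. In four it is a ring carbon: 2-furyl, 4-bromophenyl, 4-(methoxycarbonyl)phenyl and pentafluorophenyl, as in `Cl[C]Cc1ccco1`. In the remaining five it is a carbon outside any ring: methyl, benzyl, methoxymethyl, dimethoxymethyl and trifluoromethyl, as in `FC(F)(F)C[C]Cl`. Within this third group, the attached carbon of the methyl member bears hydrogens alone, that of benzyl a phenyl ring, that of methoxymethyl one oxygen, that of dimethoxymethyl two oxygens, and that of trifluoromethyl three fluorines.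

Two questions are open. How high is the climb from each reactant to its transition state, and what else at that transition state changes with it from member to member?

What follows is electronic energy at ωB97M-V/def2-TZVP on geometries from B3LYP-D3(BJ)/def2-SVP in the gas phase wherever nothing else is named, with each barrier counted from the minimum at the reactant end of the path. The lowest barriers in electronic energy above the minimum at the reactant end of the path at ωB97M-V/def2-TZVP//B3LYP-D3(BJ)/def2-SVP in the gas phase in the series are about the same: 3.9 kcal/mol for the isopropoxy member and 4.9 kcal/mol for the trimethylsiloxy member. In the same calculation, the highest barrier in electronic energy above the minimum at the reactant end of the path at ωB97M-V/def2-TZVP//B3LYP-D3(BJ)/def2-SVP in the gas phase in the series is 16.0 kcal/mol, for the trifluoromethyl member. Turning to a chain member and a ring member, the barrier in electronic energy above the minimum at the reactant end of the path at ωB97M-V/def2-TZVP//B3LYP-D3(BJ)/def2-SVP in the gas phase for the dimethoxymethyl member, 11.5 kcal/mol, is higher than that for the 2-furyl member, 8.0 kcal/mol. For the two phenyl rings that bear one group opposite the link, the barrier in electronic energy above the minimum at the reactant end of the path at ωB97M-V/def2-TZVP//B3LYP-D3(BJ)/def2-SVP in the gas phase for the 4-(methoxycarbonyl)phenyl member, 10.9 kcal/mol, and that for the 4-bromophenyl member, 10.2 kcal/mol, are about the same. Setting a chain member beside an oxygen member, the barrier in electronic energy above the minimum at the reactant end of the path at ωB97M-V/def2-TZVP//B3LYP-D3(BJ)/def2-SVP in the gas phase for the benzyl member, 7.8 kcal/mol, is lower than that for the trifluoromethoxy member, 9.2 kcal/mol. With the ring of five fluorines placed beside the simplest chain, the barrier in electronic energy above the minimum at the reactant end of the path at ωB97M-V/def2-TZVP//B3LYP-D3(BJ)/def2-SVP in the gas phase for the pentafluorophenyl member, 13.0 kcal/mol, is higher than that for the methyl member, 7.9 kcal/mol. The methoxymethyl group, for its part, comes with a barrier for the methoxymethyl member of 8.6 kcal/mol in electronic energy above the minimum at the reactant end of the path at ωB97M-V/def2-TZVP//B3LYP-D3(BJ)/def2-SVP in the gas phase.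

Where on the path do these saddle points stand, and how is charge shared out there? Charges are IAO charges and bond orders are Wiberg bond orders in the IAO basis, at B3LYP-D3(BJ)/def2-SVP. In the calculation, the transition state of the isopropoxy member is early, and at the transition state of the isopropoxy member, H5-C5 and H5-C2 are about equally far along. For the trifluoromethyl group, the transition state of the trifluoromethyl member is central.

The quantity to ask about next is the charge on the carbon that carries the varying group. For the oxygen-bound members the calculation has C5 with a charge of 0.01 e at the transition state of the isopropoxy member, C5 with a charge of 0.03 e at the transition state of the trimethylsiloxy member and C5 with a charge of 0.01 e at the transition state of the trifluoromethoxy member. Among the ring-bound members it has C5 with a charge of -0.18 e at the transition state of the 2-furyl member and C5 with a charge of -0.16 e at the transition state of the 4-bromophenyl member. The other two ring-bound members have C5 with a charge of -0.15 e at the transition state of the 4-(methoxycarbonyl)phenyl member and C5 with a charge of -0.14 e at the transition state of the pentafluorophenyl member. The chain members begin with C5 with a charge of -0.13 e at the transition state of the methyl member, C5 with a charge of -0.13 e at the transition state of the benzyl member and C5 with a charge of -0.13 e at the transition state of the methoxymethyl member. The two remaining chain members have C5 with a charge of -0.15 e at the transition state of the dimethoxymethyl member and C5 with a charge of -0.20 e at the transition state of the trifluoromethyl member.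

Does the charge on C5 at the transition state go along with the barrier here?

Among the twelve members, in thirty-two of the thirty-eight pairs that differ in both, the lower barrier in electronic energy above the minimum at the reactant end of the path at ωB97M-V/def2-TZVP//B3LYP-D3(BJ)/def2-SVP in the gas phase goes with the more positive charge on C5 at the transition state, in the other six with the more negative; in seventeen further pairs the barrier differs though that charge does not.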